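`CC(C)O[C:9](=[O:1])[CH:4]=[C:5]=[O:2].FC(F)(F)[C:7](C(F)(F)F)=[O:8]`

Two trifluoromethyl groups sit on C7, the carbonyl carbon of the ketone `O=C(C(F)(F)F)C(F)(F)F`, and this partner is the same in all four members. Its companion in the isopropoxy member is `CC(C)O[C:9](=[O:1])[CH:4]=[C:5]=[O:2]`, where C9 bears the isopropoxy group and O1. C9 is joined through C4 to the ketene carbon C5, which carries O2. The reaction as drawn for that member is `CC(C)O[C:9](=[O:1])[CH:4]=[C:5]=[O:2].FC(F)(F)[C:7](C(F)(F)F)=[O:8]>>CC(C)O[C:9]1=[CH:4][C:5](=[O:2])[O:8][C:7](C(F)(F)F)(C(F)(F)F)[O:1]1`. Two bonds form, O1-C7 and C5-O8. C9-C4 rises to a double bond, O1-C9 drops to a single bond, C4-C5 drops to a single bond, and C7-O8 drops to a single bond. The product `CC(C)OC1=CC(=O)OC(C(F)(F)F)(C(F)(F)F)O1` holds a six-membered ring.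

The chloro, phenyl and trifluoromethyl members, with `[O:2]=[C:5]=[CH:4][C:9](=[O:1])Cl`, `[O:2]=[C:5]=[CH:4][C:9](=[O:1])c1ccccc1` and `[O:2]=[C:5]=[CH:4][C:9](=[O:1])C(F)(F)F`, differ from it only in the group on C9. That group stands directly next to O1 and C4. The isopropoxy group is bound to C9 through oxygen, the chloro group through chlorine, and the phenyl and trifluoromethyl groups through carbon.

The forecaster reasoned that the decisive push of electron density would run from O1 into C7. It reasoned that the barrier would depend on how electron-rich the group on C9 would leave O1. The isopropoxy group should be the strongest donor through its oxygen lone pair, and it should have the lowest barrier. The phenyl group was expected to donate modestly and to come next. The chloro group should withdraw and give back only weakly, which would put it third. The trifluoromethyl group should withdraw strongly and give nothing back, so it should face the highest barrier.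

For the energies of this series, energies are given in electronic energy at ωB97M-V/def2-TZVP//B3LYP-D3(BJ)/def2-SVP in the gas phase, unless something else is named, and a barrier is counted from the separated molecules. Now the barriers themselves. The blind forecast that the barriers would rise in the order the isopropoxy member, the phenyl member, the chloro member and the trifluoromethyl member does not hold: in rising order of the barrier in electronic energy above the separated molecules at ωB97M-V/def2-TZVP//B3LYP-D3(BJ)/def2-SVP in the gas phase: the phenyl member, -1.4 kcal/mol; the isopropoxy member, 0.7 kcal/mol, and the trifluoromethyl member, 1.2 kcal/mol, about the same; the chloro member, 5.6 kcal/mol. Across the four members this amounts to a range of 7.0 kcal/mol between the lowest and the highest value of the barrier in electronic energy above the separated molecules at ωB97M-V/def2-TZVP//B3LYP-D3(BJ)/def2-SVP in the gas phase in the series.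

Now the reaction energies. In rising order of the reaction energy in electronic energy between the separate, relaxed molecules of the two sides at ωB97M-V/def2-TZVP//B3LYP-D3(BJ)/def2-SVP in the gas phase: the phenyl member, -33.2 kcal/mol; the trifluoromethyl member, -29.8 kcal/mol; the chloro member, -20.9 kcal/mol, and the isopropoxy member, -20.3 kcal/mol, about the same. Does the reaction energy go along with the barrier here? Among the four members, in every pair that differs in both, the lower barrier in electronic energy above the separated molecules at ωB97M-V/def2-TZVP//B3LYP-D3(BJ)/def2-SVP in the gas phase goes with the lower reaction energy between the separate, relaxed molecules of the two sides; in one further pair the barrier differs though the reaction energy does not.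

The transition states come next. For these structures, by bond order is meant the Wiberg bond order in the IAO basis, by charge the IAO charge, at B3LYP-D3(BJ)/def2-SVP. The transition state is early in all four members. The distance to look at here belongs to the bond that joins the ketene carbon to the ketone oxygen. In rising order of the length of C5-O8 at the transition state: the chloro member, 1.98 Å; the isopropoxy member, 2.07 Å, and the trifluoromethyl member, 2.07 Å, about the same; the phenyl member, 2.16 Å. Does the C5-O8 distance at the transition state go along with the barrier? Among the four members, in every pair that differs in both, the lower barrier in electronic energy above the separated molecules at ωB97M-V/def2-TZVP//B3LYP-D3(BJ)/def2-SVP in the gas phase goes with the longer C5-O8 distance at the transition state.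

The two new bonds can also be compared within each structure. C5-O8 at the transition state of the isopropoxy member, 2.07 Å, is longer than O1-C7, 1.84 Å, and O1-C7 at the transition state of the chloro member, 1.90 Å, is shorter than C5-O8, 1.98 Å. O1-C7 at the transition state of the phenyl member, 1.92 Å, is shorter than C5-O8, 2.16 Å, and C5-O8 at the transition state of the trifluoromethyl member, 2.07 Å, is longer than O1-C7, 1.94 Å.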